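Question: on one set of geometries, how far does the barrier of this step differ from level to level?

In the reaction `COC(=O)[C:5](C)=[N+:1]=[N-:9].FC(F)(F)[N:8]=[CH2:6]>>COC(=O)[C@@:5]1(C)[N:1]=[N:9][N:8](C(F)(F)F)[CH2:6]1`, C5 carries the ester group and a methyl group and is bonded to N1, and N1 is bonded to the terminal nitrogen N9. On the other molecule, N8 carries the trifluoromethyl group and is doubly bonded to C6, a methylene end. The drawn product shows what has to change. C5-C6 and N9-N8 are the two new bonds, and C5, N1, N9, N8 and C6 close into a ring of five atoms. C5-N1 drops to a single bond, and C6-N8 drops to a single bond. As drawn, from left to right, this step is a 1,3-dipolar cycloaddition of a diazo compound to an imine.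

The transition state has the reacting atoms in a ring of five atoms and an s-trans carbonyl group on C5. The saddle point and the minima on both sides were optimised at B3LYP-D3(BJ)/def2-SVP, and each further level here is a single point on those geometries. Two questions are open. How high is the barrier at each level? And what reaction energy comes with it, level by level?

The setting, unless another is named: electronic energy, B3LYP-D3(BJ)/def2-SVP, the gas phase, with a barrier measured from the separated molecules. The geometry's own level yields a 9.6 kcal/mol barrier above the separated molecules, in electronic energy at B3LYP-D3(BJ)/def2-SVP in the gas phase. For the two sides of the step, the same calculation yields a reaction energy of -19.9 kcal/mol between the separate, relaxed molecules of the two sides, in electronic energy at B3LYP-D3(BJ)/def2-SVP in the gas phase.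

Now the basis set stays and the level changes. Single points on the optimised structures return a 17.3 kcal/mol barrier above the separated molecules, in electronic energy at B3LYP/def2-SVP//B3LYP-D3(BJ)/def2-SVP in the gas phase. The two sides of the step come out with a reaction energy of -13.3 kcal/mol between the separate, relaxed molecules of the two sides, in electronic energy at B3LYP/def2-SVP//B3LYP-D3(BJ)/def2-SVP in the gas phase. From B3LYP-D3(BJ)/def2-SVP to B3LYP/def2-SVP//B3LYP-D3(BJ)/def2-SVP the barrier, counted from the separated molecules, rises by 7.7 kcal/mol; both barriers are in electronic energy in the gas phase.

The next change is the basis set. The single points on the same structures return an 8.6 kcal/mol barrier above the separated molecules, in electronic energy at B3LYP-D3(BJ)/6-31G(d)//B3LYP-D3(BJ)/def2-SVP in the gas phase. The two sides of the step then stand at a reaction energy of -20.7 kcal/mol between the separate, relaxed molecules of the two sides, in electronic energy at B3LYP-D3(BJ)/6-31G(d)//B3LYP-D3(BJ)/def2-SVP in the gas phase. From B3LYP-D3(BJ)/def2-SVP to B3LYP-D3(BJ)/6-31G(d)//B3LYP-D3(BJ)/def2-SVP the barrier, counted from the separated molecules, moves by 1.0 kcal/mol: the two values count as about the same; both barriers are in electronic energy in the gas phase.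

One level remains, with the basis set of the level before it and another functional. Its single points return a 9.8 kcal/mol barrier above the separated molecules, in electronic energy at M06-2X/6-31G(d)//B3LYP-D3(BJ)/def2-SVP in the gas phase. For the two sides of the step, the answer is a reaction energy of -25.9 kcal/mol between the separate, relaxed molecules of the two sides, in electronic energy at M06-2X/6-31G(d)//B3LYP-D3(BJ)/def2-SVP in the gas phase. From B3LYP-D3(BJ)/def2-SVP to M06-2X/6-31G(d)//B3LYP-D3(BJ)/def2-SVP the barrier, counted from the separated molecules, moves by 0.2 kcal/mol: the two values count as about the same; both barriers are in electronic energy in the gas phase.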